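`C[NH:8][CH2:5][CH:1]=[C:4]=[O:7]`

As drawn, the amine nitrogen N8 bears a methyl group and one hydrogen and stands on the methylene carbon C5; C5 is bonded to C1, which bears one hydrogen and is one end of a ketene unit, and the central carbon of that unit, C4, holds double bonds to both C1 and O7: `C[NH:8][CH2:5][CH:1]=[C:4]=[O:7]>>C[NH:8][C:4](=[O:7])[CH:1]=[CH2:5]`. The bonds that change in this step: a carbon-nitrogen bond forms, a carbon-nitrogen bond breaks, a carbon-carbon single bond becomes a double bond and a carbon-carbon double bond becomes a single bond; the members of its class, steps that start from one molecule, drawn from two public data sets and recomputed here, share this pattern. The sorting looks at the changing bonds and at which of them share an atom, at nothing beyond in the molecule; the members hold up to 9 non-hydrogen atoms. Reactant and product are isomers, each an open chain of six non-hydrogen atoms, and the reactant is an amino-substituted ketene. The nitrogen N8 exchanges one carbon partner for another: the N8-C4 bond forms at the central ketene carbon, and the C5-N8 bond breaks at the methylene carbon. Between the carbons, C1-C4 drops to a single bond and C5-C1 rises to a double bond. At the saddle point, four of the five labelled atoms form a ring, and the remaining labelled atom lies outside it. New in the product, a secondary amide, are the bond from N8 to the carbonyl carbon C4 and a terminal vinyl group, in which C5 is a methylene end double-bonded to C1. In this class one molecule passes through the saddle point; its barriers here are measured from the minimum at the reactant end of the path, at B3LYP-D3(BJ)/def2-SVP, gas phase, on that level's own geometries and harmonic frequencies. A barrier with zero-point energy is the electronic barrier plus the change in the energy that vibrations retain at absolute zero. The electronic barrier of this step, 35.0 kcal/mol, becomes 34.2 kcal/mol with zero-point energy: the correction amounts to -0.8 kcal/mol. Counted over 165 of the class's steps, the correction has a median of -1.8 kcal/mol; the middle four fifths reach from -2.9 kcal/mol to -1.1 kcal/mol; the step told here lies over that range. A margin of 1.1 kcal/mol around the electronic barrier less 1.8 kcal/mol took in at least four in five of these steps: keep it for a further step. Checked on this step itself: 33.2 kcal/mol from the rule, 34.2 kcal/mol from the calculation, a distance of 1.0 kcal/mol, inside the margin; the margin is the greater distance from the median to an end of the range, so a step past the end nearer the median may still fall inside it.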